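Study note, the step as drawn: `C1C[N+:2]([O-:5])=[CH:1]C1.CC(=O)N(C)C[C:7]#[CH:8]>>CC(=O)N(C)C[C:7]1=[CH:8][C@H:1]2CCC[N:2]2[O:5]1`.

The forecaster's first thought was that neither reacting molecule would be strongly polarized, with the alkyne only weakly activated through the methylene beside the amide.

The step drawn here, read from left to right, is a 1,3-dipolar cycloaddition of a nitrone to an alkyne.

Partner A is `[O-:5][N+:2]1=[CH:1]CCC1`, which bears C1, N2 and O5, and partner B is `[CH:8]#[C:7]CN(C)C(C)=O`, which bears C7 and C8.

Reading the drawing first. The ring of partner A has five atoms: N2, C1 and three methylene carbons. C1 is double-bonded to N2, N2 carries the formal positive charge, and O5 on N2 carries the formal negative one. In partner B, C8 is the terminal alkyne carbon and C7 the internal one. C7 carries a methylene that leads to the amide nitrogen, and that nitrogen also bears a methyl group and an acetyl group. None of the amide atoms has a label, so the changes all sit in C1, N2, O5, C7 and C8. The new bonds are C1-C8 and O5-C7, and they close a second ring of five atoms: O5, N2, C1, C8 and C7. That ring shares C1 and N2 with the old one, so the product is bicyclic. C1-N2 drops to a single bond, and C8-C7 drops to a double bond.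

Now the forecaster's line of thought. The forecaster mistook C1 for the nucleophilic end, which in a nitrone is the oxygen, and reasoned that C8 would be the more electrophilic end of the alkyne. It expected the carbon-carbon interaction to develop first. It expected C1-C8 to be noticeably shorter than O5-C7 at the transition state, with both still long. The amide group was thought to be too remote for more than a small effect on the barrier. The forecaster concluded that the barrier should resemble that of an alkyne with no real activation. The forecaster reasoned that two strong new sigma bonds should release plenty of energy, and that the transition state should therefore come early.

On to the computed path. Along the path the bonds change in one stage, and the saddle point carries a single imaginary frequency of 425i cm-1.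

Start with the carbon end of the new ring, where the optimised structure has C1-C8 measuring 2.17 Å at the transition state. The forecast of 2.20 Å for C1-C8 is 0.03 Å longer than the calculated value and counts as a hit.

The oxygen end comes next, with O5-C7 measuring 2.12 Å. The forecast of 2.32 Å for O5-C7 is 0.20 Å longer than the calculated value.

For scale, the finished ring has C1-C8 measuring 1.50 Å at the product end of the path and O5-C7 measuring 1.36 Å.

Talking about bonding needs a convention: the charges are IAO charges and the bond orders are of Wiberg's kind, in the IAO basis, at B3LYP-D3(BJ)/def2-SVP. The two new contacts stand at C1-C8 with a bond order of 0.36 at the transition state and O5-C7 with a bond order of 0.30. Among the bonds already present in the partners, the saddle point has C1-N2 with a bond order of 1.36, C8-C7 with a bond order of 2.49 and O5-N2 with a bond order of 1.23. C1-C8 has covered 35% of the way to its product bond order, and O5-C7 has covered 28% of the way to its product bond order. The two forming bonds have made 32% of their change in bond order on average. The blind forecast that the transition state would be early holds: this is an early transition state.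

Then the motion at the saddle point: C1-C8 makes up 56% of the stretching of the two forming bonds in the imaginary mode, and O5-C7 makes up 44% of the stretching of the two forming bonds in the imaginary mode. The same structure carries a synchronicity of 0.89 at the transition state. Charge flow between the two molecules is small enough to note in one line: partner A has given up 0.06 e of charge at the transition state, and partner B has taken up 0.06 e of charge at the transition state.

A look at the separate molecules and their frontier orbitals. Partner A has the HOMO of partner A at -5.8 eV at B3LYP-D3(BJ)/def2-SVP and the LUMO of partner A at -0.4 eV at B3LYP-D3(BJ)/def2-SVP. Partner B has the HOMO of partner B at -6.6 eV at B3LYP-D3(BJ)/def2-SVP and the LUMO of partner B at 0.4 eV at B3LYP-D3(BJ)/def2-SVP. Crossing between them, the gap from the HOMO of partner A to the LUMO of partner B at B3LYP-D3(BJ)/def2-SVP, 6.2 eV, and the gap from the HOMO of partner B to the LUMO of partner A at B3LYP-D3(BJ)/def2-SVP, 6.2 eV, are about the same.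

Energies go at the end of these notes. Unless the sentence names something else, read every energy as electronic energy with zero-point energy at ωB97M-V/def2-TZVP on geometries from B3LYP-D3(BJ)/def2-SVP in the gas phase and every barrier as measured from the complex of the two partners.

Across the whole step the calculation gives a reaction energy of -40.9 kcal/mol at ωB97M-V/def2-TZVP//B3LYP-D3(BJ)/def2-SVP in the gas phase, in electronic energy with zero-point energy, between the minima at the two ends of the path.

The climb to the saddle point comes out as a barrier of 18.8 kcal/mol at ωB97M-V/def2-TZVP//B3LYP-D3(BJ)/def2-SVP in the gas phase, in electronic energy with zero-point energy, above the complex of the two partners. The blind forecast of 14.0 kcal/mol for the barrier in electronic energy with zero-point energy above the complex of the two partners at ωB97M-V/def2-TZVP//B3LYP-D3(BJ)/def2-SVP in the gas phase lies 4.8 kcal/mol under the calculated value.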